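Student: In this formyl shift, where on the path does the top sit, and how high is it?

Let us start with what the drawing shows. The reactant is `N=[C:7]=[C:6](N)[CH:4](O)[CH:8]=O`. C4 is a saturated carbon that carries a hydroxyl group, a hydrogen and the formyl carbon C8. Its other neighbour is C6, which bears an amino group and is doubly bonded to C7. C7 in turn is doubly bonded to a nitrogen that carries a hydrogen, so C6, C7 and that nitrogen make a cumulated chain. The product is `[H]/N=[C:7]([CH:8]=O)\[C:6](N)=[CH:4]/O`. There the formyl group stands on C7. The bond C7-C8 forms and the bond C4-C8 breaks. In the drawing C6-C4 rises to a double bond and C6-C7 drops to a single bond. The reacting atoms C4, C6, C7 and C8 make a ring of four atoms at the transition state.

What would somebody say who has only these drawings? The forecaster pictured the formyl carbon sliding across the pivot carbon while bridging both termini. The forecaster reasoned that a carbonyl carbon migrates fairly willingly, and it reasoned that the hydroxyl and amino groups would help the electrons along. The forecaster argued that the bridged geometry would still be costly, so the barrier should be far from small. Both changing bonds go to the same migrating atom, so the forecaster expected them to change in concert. The forecaster thought that the transition state would lie midway between the two bonding situations. It expected a single stage through one transition state, with no plateau on the way.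

Now we walk the path from the reactant end. Two conventions are needed. On energies: unless something else is named, an energy here is an electronic energy at B3LYP-D3(BJ)/def2-SVP in the gas phase, and a barrier is counted from the minimum at the reactant end of the path. On bonding: by bond order is meant the Wiberg bond order in the IAO basis, by charge the IAO charge.

Look at the migrating carbon and its two partners near the start of the stretch: at 2% of the stretch of the path in which the bonds change the electronic energy at B3LYP-D3(BJ)/def2-SVP in the gas phase is 20.9 kcal/mol above the minimum at the reactant end of the path, with C7-C8 at 2.39 Å (bond order 0.08), C4-C8 at 1.55 Å (0.90).

Next comes the top of the path. The climb from the reactant end comes out as a 48.1 kcal/mol barrier in electronic energy above the minimum at the reactant end of the path at B3LYP-D3(BJ)/def2-SVP in the gas phase. A single-point energy on the same geometry gives a 49.2 kcal/mol barrier in electronic energy above the minimum at the reactant end of the path at ωB97M-V/def2-TZVP//B3LYP-D3(BJ)/def2-SVP in the gas phase. As for the height, the blind forecast of 38.0 kcal/mol for the barrier in electronic energy above the minimum at the reactant end of the path at B3LYP-D3(BJ)/def2-SVP in the gas phase was 10.1 kcal/mol too low.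

Where does this top sit? The blind forecast that the transition state would be central holds: judged by how far the bond changes have come, the transition state is central.

Now look at the same two distances on the product side of the top, where C8 is to be found at its new partner: at 76% of the stretch of the path in which the bonds change the electronic energy at B3LYP-D3(BJ)/def2-SVP in the gas phase is 19.4 kcal/mol above the minimum at the reactant end of the path, with C7-C8 at 1.56 Å (bond order 0.89), C4-C8 at 2.37 Å (0.11).

Two questions remain. On the shape of the path as a whole, the blind forecast that the path would run in one stage holds: along the path the bonds change in one stage. Turning to the sequence of the two bonds to C8: the forecast that the two bonds would change together along the path is left without a verdict here.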